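In `C[S:3]C` the sulfur atom S3 stands between two methyl groups and has no other neighbour. In `C1CCC([CH2:5][Cl:6])C1` the carbon C5 is a methylene group that bears the chlorine atom Cl6. The second molecule contains a ring of five carbon atoms. C5 lies outside this ring, bonded to one ring carbon, to two hydrogen atoms and to Cl6, so the chlorine sits on a carbon next to the ring and on no ring atom itself. Both reactants carry no formal charge as drawn. The whole change is written `C[S:3]C.C1CCC([CH2:5][Cl:6])C1>>C[S+:3](C)[CH2:5]C1CCCC1.[Cl-:6]`. On the right-hand side S3 has three carbon neighbours, the two methyl groups and C5, and a formal positive charge, and Cl6 stands alone with a formal negative charge. The step drawn here, read from left to right, is a bimolecular alkylation of a sulfide by an alkyl halide to a sulfonium salt.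

Two bonds change: S3-C5 forms and C5-Cl6 breaks. C5 is the atom common to both. Sulfur and chlorine are the two heteroatoms of the system, and each is bonded to C5 on one side of the arrow. The two methyl groups and the ring appear in neither bond, and every other connection is the same on both sides of the arrow. Three matters stay open: the place of the transition state on the path, its height, and how far the bonds have changed there.

Energies need a convention: barriers are counted from the complex of the two partners; unless something else is named they are given in electronic energy, in a conductor-like polarizable continuum model of acetonitrile, at B3LYP-D3(BJ)/ma-def2-SVP (with p functions on hydrogen); the geometries were optimised in that medium too. Bonds are followed through their lengths and orders, and the bond orders are of Wiberg's kind, in the IAO basis and the charges are IAO charges. The path runs in one stage.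

The atoms to watch along the path are S3, C5 and Cl6: at 2% of the stretch of the path in which the bonds change the electronic energy at B3LYP-D3(BJ)/ma-def2-SVP (with p functions on hydrogen) in a conductor-like polarizable continuum model of acetonitrile is 9.4 kcal/mol above the complex of the two partners, with S3-C5 at 3.00 Å (bond order 0.04), C5-Cl6 at 1.96 Å (0.86). Where does the transition state lie? The transition state lies at 42% of the stretch of the path in which the bonds change. How high does it stand? The calculation finds a barrier of 17.4 kcal/mol in electronic energy above the complex of the two partners at B3LYP-D3(BJ)/ma-def2-SVP (with p functions on hydrogen) in a conductor-like polarizable continuum model of acetonitrile, beside a barrier of 25.4 kcal/mol in electronic energy above the complex of the two partners at ωB97M-V/def2-TZVP//B3LYP-D3(BJ)/ma-def2-SVP (with p functions on hydrogen) in a conductor-like polarizable continuum model of acetonitrile. How far have the two bonds changed at the transition state? The two forming and breaking bonds have made 43% of their change in bond order at the transition state, on average: by that measure (under 40% early, over 60% late) it is central; where it lies on the way, in per cent of the stretch, is another measure.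

What do S3-C5 and C5-Cl6 show beyond the transition state? At 73% of the stretch of the path in which the bonds change the electronic energy at B3LYP-D3(BJ)/ma-def2-SVP (with p functions on hydrogen) in a conductor-like polarizable continuum model of acetonitrile is 11.1 kcal/mol above the complex of the two partners, with S3-C5 at 2.28 Å (bond order 0.67), C5-Cl6 at 2.72 Å (0.13). The point at 73% of that stretch is not the path's end: its energy stands 19.1 kcal/mol above the minimum at the product end of the path. The calculation assigns the step a reaction energy of -8.0 kcal/mol in electronic energy between the minima at the two ends of the path at B3LYP-D3(BJ)/ma-def2-SVP (with p functions on hydrogen) in a conductor-like polarizable continuum model of acetonitrile.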